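`C[C:2]#[N+:3][O-:7].CO[C:1]1=[CH:6]CCC1=O`

Draw the two alkenes side by side and start at the ring. Each is a five-membered ring ketone with a double bond between C1 and C6, and C1 is joined directly to the ketone carbon. In `CO[C:1]1=[CH:6]CCC1=O` C1 bears a methoxy group; in `O=C1CC[CH:6]=[C:1]1Br` C1 bears a bromine. C6 bears a hydrogen in both. The partner in both reactions is the nitrile oxide `C[C:2]#[N+:3][O-:7]`, with C2, N3 and O7 as its reacting chain. C2 must bond to C6 and O7 to C1, closing a new five-membered ring fused to the old one. The changed group stands right on C1, an atom that gains a bond.

The forecaster reasoned that bromine on C1 would leave the alkene short of electrons and C6 a good site for C2 to attack. It reasoned that a methoxy group would push density toward C6 and partly cancel the pull of the ketone. The forecaster mistakenly thought that this alkene would also give up a push-pull stabilization once its double bond was consumed (with the methoxy group and the ketone both joined to C1, the alkene is captodative, not push-pull). It reasoned that O7 would meet repulsion from the methoxy oxygen at C1. The forecaster concluded that the bromo member should have the lower barrier, and that a definite gap should separate the two.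

The level is ωB97M-V/def2-TZVP//B3LYP-D3(BJ)/def2-SVP in the gas phase and the energies are given in electronic energy, unless something else is named; a barrier is counted from the separated molecules. The blind forecast that the bromo member would have the lower barrier does not hold: the barrier in electronic energy above the separated molecules at ωB97M-V/def2-TZVP//B3LYP-D3(BJ)/def2-SVP in the gas phase for the methoxy member, 12.4 kcal/mol, is lower than that for the bromo member, 14.9 kcal/mol. On the size of that gap, the blind forecast of 2.5 kcal/mol for the gap by which the bromo member would lie below the other, both barriers taken in electronic energy above the separated molecules at ωB97M-V/def2-TZVP//B3LYP-D3(BJ)/def2-SVP in the gas phase, came out 5.0 kcal/mol too large.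

Going from the bromo group to the methoxy group on C1, the barrier in electronic energy above the separated molecules at ωB97M-V/def2-TZVP//B3LYP-D3(BJ)/def2-SVP in the gas phase of the methoxy member lies 2.5 kcal/mol below that of the bromo member. For comparison, the barrier in electronic energy above the separated molecules at B3LYP-D3(BJ)/def2-SVP in the gas phase for the methoxy member, 5.4 kcal/mol, is lower than that for the bromo member, 9.4 kcal/mol.

Now for the transition states. Charges are IAO charges and bond orders are Wiberg bond orders in the IAO basis, at B3LYP-D3(BJ)/def2-SVP. The group stands on C1. The next bond to ask about is O7-C1, the one that closes on that carbon. O7-C1 at the transition state of the methoxy member, 2.56 Å, is longer than that bond at the transition state of the bromo member, 2.46 Å. C2 meets C6 at the other end of the dipole, and C2-C6 at the transition state of the bromo member, 2.08 Å, is shorter than that bond at the transition state of the methoxy member, 2.16 Å. Inside each member the two new bonds can be set against each other: at the transition state of the methoxy member, C2-C6 is further along than O7-C1, and at the transition state of the bromo member, C2-C6 is further along than O7-C1. Along the path, the transition state is early in both members.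

Both steps end in a fused ring system, `CO[C@]12ON=C(C)[C@H]1CCC2=O` from the methoxy member and `CC1=NO[C@@]2(Br)C(=O)CC[C@@H]12` from the bromo member. For the full step, the reaction energy in electronic energy between the separate, relaxed molecules of the two sides at ωB97M-V/def2-TZVP//B3LYP-D3(BJ)/def2-SVP in the gas phase for the methoxy member, -45.8 kcal/mol, is lower than that for the bromo member, -43.2 kcal/mol.

Next come the reacting atoms one by one. On the dipole carbon, the charge on C2 at the transition state of the bromo member, 0.04 e, and that at the transition state of the methoxy member, 0.04 e, are about the same. Turning to C6, the charge on C6 at the transition state of the methoxy member, -0.18 e, is more negative than that at the transition state of the bromo member, -0.13 e. C1 carries the changed group, and the charge on C1 at the transition state of the bromo member, -0.12 e, is more negative than that at the transition state of the methoxy member, 0.17 e. On the dipole oxygen, the charge on O7 at the transition state of the methoxy member, -0.36 e, is more negative than that at the transition state of the bromo member, -0.30 e.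

Does the charge on O7 go along with the barrier in this pair?

In this pair the lower barrier in electronic energy above the separated molecules at ωB97M-V/def2-TZVP//B3LYP-D3(BJ)/def2-SVP in the gas phase goes with the more negative charge on O7 at the transition state.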